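`N=[C:1]=[CH2:6].[H]/N=C(\C)[CH:9](C)[NH2:2]`

Which bonds change in this step between two molecules, and how high is its barrier?

The bonds change in a ring of six atoms at the saddle point, C1, H9, C9, N2, H2 and C6, and the reaction as drawn is `N=[C:1]=[CH2:6].[H]/N=C(\C)[CH:9](C)[NH2:2]>>[H]/N=[CH:1]/[CH3:6].[H]/N=C(C)/[C:9](C)=[N:2]\[H]`. The steps of one class all share one pattern of changing bonds between the same elements; in this step two carbon-hydrogen bonds form, a carbon-hydrogen bond breaks, a hydrogen-nitrogen bond breaks, a carbon-nitrogen single bond becomes a double bond and a carbon-carbon double bond becomes a single bond; the members are steps that start from two molecules, taken from a public data set and computed anew. Of a structure only the changing bonds, and which of them have an atom in common, decide on membership; 10 non-hydrogen atoms is the largest member's size.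

One molecule, `[CH2:6]=[C:1]=N`, is a ketenimine: C1 stands between a nitrogen with one hydrogen and C6, a methylene end, with a double bond to each. The other, `[H]/N=C(\C)[CH:9](C)[NH2:2]`, is an open chain of four carbons. C9 bears a methyl group, H9 and the amino nitrogen N2, and its fourth bond runs to an imine carbon, which carries a second methyl group and a nitrogen with one hydrogen. N2 bears H2 and one further hydrogen. H9 and H2 thus stand on neighbouring atoms, C9 and N2. C9-H9 breaks and C1-H9 forms; N2-H2 breaks and C6-H2 forms. C9-N2 rises to a double bond and C6-C1 drops to a single bond. The products are `[H]/N=[CH:1]/[CH3:6]`, in which C1 bears the former H9 and C6 is a methyl group, and `[H]/[N:2]=[C:9](C)\C(C)=N\[H]`, a diimine whose new imine unit is C9 and N2.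

In this class two molecules meet at the saddle point; level, geometries and harmonic frequencies: B3LYP-D3(BJ)/def2-SVP, gas phase; both barriers count from the separated molecules. The zero-point energy is the vibrational energy left at absolute zero; the saddle point's share less the starting point's is added to the electronic barrier. For this step the calculation gives 36.7 kcal/mol in electronic energy and 33.6 kcal/mol with zero-point energy: its correction is -3.1 kcal/mol. Four in five of 51 counted steps of the class show a correction from -3.7 kcal/mol to -2.8 kcal/mol, median -3.2 kcal/mol; this step's correction lies inside that range. For a further step of the class: its electronic barrier less 3.2 kcal/mol, margin 0.5 kcal/mol: enough in at least four of five counted steps. Tried on this step: 36.7 kcal/mol with 3.2 kcal/mol taken off comes to 33.5 kcal/mol; the calculation gives 33.6 kcal/mol: 0.1 kcal/mol off, inside the margin. With the geometries unchanged, a better level, ωB97M-V/def2-TZVP, gives this step an electronic barrier of 48.3 kcal/mol.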